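`[H]/N=[N:6]/C=[C:8](/N)[CH:4](C)C`

Two bonds change in this step: C4-N6 forms and C4-C8 breaks. In the reactant `[H]/N=[N:6]/C=[C:8](/N)[CH:4](C)C` the carbon C4 carries two methyl groups and is bonded to C8, the alkene carbon that also bears the amino group. One further carbon joins C8 to N6, and N6 is doubly bonded to the terminal nitrogen. In the product `C[CH:4](C)[N:6]([NH-])C=[C:8]=[NH2+]` the isopropyl group stands on N6. The terminal nitrogen is now drawn singly bonded to N6, with a negative formal charge, and C8 is drawn with two double bonds, one to the neighbouring carbon and one to a positively charged nitrogen. The whole change is `[H]/N=[N:6]/C=[C:8](/N)[CH:4](C)C>>C[CH:4](C)[N:6]([NH-])C=[C:8]=[NH2+]`. At the saddle point the reacting atoms form a ring of four atoms. The saddle point and the minima on both sides of it were optimised at B3LYP-D3(BJ)/def2-SVP; every other level enters as a single point on those geometries.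

How high is the climb for moving an isopropyl group from carbon to nitrogen through such a ring? How much does that height move when the level changes? And what does the dispersion term contribute to it?

A convention comes before any energy: unless something else is named, an energy here is an electronic energy at B3LYP-D3(BJ)/def2-SVP in the gas phase, and a barrier is counted from the minimum at the reactant end of the path. For the height of the climb, the calculation gives a set of values: with the saddle point and the minima on both sides kept as optimised at B3LYP-D3(BJ)/def2-SVP, the barrier in electronic energy above the minimum at the reactant end of the path in the gas phase comes to 85.0 kcal/mol at B3LYP/def2-SVP, 93.0 kcal/mol at M06-2X/def2-TZVP and 84.9 kcal/mol at B3LYP-D3(BJ)/def2-SVP.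

The energies of the two ends of the path come next. The calculation gives a reaction energy of 41.9 kcal/mol in electronic energy between the minima at the two ends of the path at B3LYP-D3(BJ)/def2-SVP in the gas phase. The same functional taken alone gives a reaction energy of 41.5 kcal/mol in electronic energy between the minima at the two ends of the path at B3LYP/def2-SVP//B3LYP-D3(BJ)/def2-SVP in the gas phase. The other functional gives a reaction energy of 43.8 kcal/mol in electronic energy between the minima at the two ends of the path at M06-2X/def2-TZVP//B3LYP-D3(BJ)/def2-SVP in the gas phase.

The shifts of the barrier against the geometry's own level remain. As for the dispersion term, the calculation finds that at B3LYP-D3(BJ)/def2-SVP, in electronic energy, the D3(BJ) dispersion term moves the barrier, counted from the minimum at the reactant end of the path, by 0.2 kcal/mol, which counts as about the same. As for the change of functional and basis set, the calculation finds that going from B3LYP-D3(BJ)/def2-SVP to M06-2X/def2-TZVP//B3LYP-D3(BJ)/def2-SVP, in electronic energy in the gas phase, raises the barrier, counted from the minimum at the reactant end of the path, by 8.1 kcal/mol.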